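Student: When these two molecules join into a ring, which carbon of the triple bond goes to which end of the other partner, and what does the calculation say about the two ways round?

Tutor: Both ways begin with the same two molecules, and it helps to draw them carefully. One is `CC/[CH:1]=[N+:4](/C)[O-:6]`. Here C1 carries an ethyl group and a hydrogen and is doubly bonded to N4, while N4 carries a methyl group and O6, with a formal positive charge on N4 and a formal negative charge on O6. The other is `COB(OC)[C:9]#[CH:2]`. Its triple bond joins C9, which carries the boron atom with its two methoxy groups, to C2, which carries a hydrogen. Both ways also share their outline. The two ends of the first molecule, C1 and O6, each take up one carbon of the triple bond, and a ring of five atoms closes. The formal charges are gone from the drawn product, C1-N4 drops to a single bond, and the triple bond between C9 and C2 ends as a double bond.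

The fork lies in which carbon goes where. On the substituted carbon at carbon path, the boron-bearing C9 bonds to C1: `CC/[CH:1]=[N+:4](/C)[O-:6].COB(OC)[C:9]#[CH:2]>>CC[C@@H:1]1[N:4](C)[O:6][CH:2]=[C:9]1B(OC)OC`. Here C1-C9 forms and O6-C2 forms. Walk around this ring, `CC[C@H:1]1[C:9](B(OC)OC)=[CH:2][O:6][N:4]1C`, and you pass C1, N4, O6, C2 and C9, then back to C1. On the substituted carbon at oxygen path, the boron-bearing C9 bonds to O6: `CC/[CH:1]=[N+:4](/C)[O-:6].COB(OC)[C:9]#[CH:2]>>CC[C@@H:1]1[N:4](C)[O:6][C:9](B(OC)OC)=[CH:2]1`. Here C1-C2 forms and O6-C9 forms. The walk around `CC[C@H:1]1[CH:2]=[C:9](B(OC)OC)[O:6][N:4]1C` passes C1, N4, O6, C9 and C2, then back to C1.

Three things are open. How long are the new bonds at each transition state? How high does each barrier stand? And what sets the two transition states apart? Charges are IAO charges and bond orders are Wiberg bond orders in the IAO basis, at B3LYP-D3(BJ)/def2-SVP.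

Start with C1 meeting C9. The reacting atoms form a ring of five atoms, and the optimised structure has 2.29 Å for C1-C9 and 1.94 Å for O6-C2 at the transition state of the substituted carbon at carbon path. Now let C1 meet C2. The reacting atoms again form a ring of five atoms, and here the calculation finds 1.99 Å for C1-C2 and 2.40 Å for O6-C9 at the transition state of the substituted carbon at oxygen path.

How high are the two barriers? Here the level is ωB97M-V/def2-TZVP//B3LYP-D3(BJ)/def2-SVP in the gas phase, energies are told in electronic energy and a barrier is measured from the separated molecules, save where something else is named. Set side by side, the barrier in electronic energy above the separated molecules at ωB97M-V/def2-TZVP//B3LYP-D3(BJ)/def2-SVP in the gas phase on the substituted carbon at carbon path, 10.5 kcal/mol, and that on the substituted carbon at oxygen path, 9.8 kcal/mol, are about the same. Stated as a gap, the barrier in electronic energy above the separated molecules at ωB97M-V/def2-TZVP//B3LYP-D3(BJ)/def2-SVP in the gas phase of the substituted carbon at oxygen path and that of the substituted carbon at carbon path lie 0.7 kcal/mol apart, which counts as about the same. The substituted carbon at oxygen path and the substituted carbon at carbon path lie too close to name a winner.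

Now to the transition states themselves, one question at a time. When C1 meets C2, which of the two new bonds has come further? At the transition state of the substituted carbon at oxygen path, C1-C2 is further along than O6-C9. Where on the way from the two molecules to the ring do the saddle points stand? The transition state is early in both paths.

Next come the charges, beginning with the two atoms that both paths hold at the same ends of the new bonds. The two paths are about the same in the charge on C1 and the charge on O6, all at the transition state. The carbons of the triple bond are the atoms that trade places, and each one deserves a look. Which charge does each carry? The saddle point with C1 facing C9 has C9 with a charge of -0.24 e at the transition state of the substituted carbon at carbon path and C2 with a charge of -0.11 e. The saddle point with C1 facing C2 has C2 with a charge of -0.22 e at the transition state of the substituted carbon at oxygen path and C9 with a charge of -0.11 e.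

What about the two finished rings? The reaction energy in electronic energy between the separate, relaxed molecules of the two sides at ωB97M-V/def2-TZVP//B3LYP-D3(BJ)/def2-SVP in the gas phase on the substituted carbon at oxygen path, -44.6 kcal/mol, is higher than that on the substituted carbon at carbon path, -47.9 kcal/mol.

And at the level used for the geometries? The barrier in electronic energy above the separated molecules at B3LYP-D3(BJ)/def2-SVP in the gas phase on the substituted carbon at carbon path, 6.1 kcal/mol, is higher than that on the substituted carbon at oxygen path, 3.5 kcal/mol.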